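`C/[N:7]=[N+:8](\C)[N-:1]C(=O)C(F)(F)F.COC[C:3]#[CH:9]`

What can be read off the drawings? Both reactions use the same nitrogen partner, `C/[N:7]=[N+:8](\C)[N-:1]C(=O)C(F)(F)F`: a chain of three nitrogens with a methyl group on N7, a methyl group on N8 and a trifluoroacetyl group on N1. The other partner is a terminal alkyne. N7-C9 forms at the carbon that carries hydrogen, and N1-C3 forms at the carbon that carries the varied group. A ring of five atoms closes. The one change sits directly on C3, where a new bond forms: a methoxymethyl group in `[CH:9]#[C:3]COC`, a 3-pyridyl ring in `C#Cc1cccnc1`.

What should that change do? The forecaster reasoned that the 3-pyridyl ring would be conjugated with the triple bond. It expected the ring to accept electron density from the approaching N1. The forecaster assumed that the ring nitrogen would help that polarization further. The methoxymethyl group, by this reasoning, would offer no conjugation and only a weak inductive pull. The forecaster expected the 3-pyridyl member to have the lower barrier, and it guessed a figure for the gap.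

Barriers are counted from the separated molecules; unless something else is named they are given in electronic energy, in the gas phase, at ωB97M-V/def2-TZVP//B3LYP-D3(BJ)/def2-SVP. Now the direction of the effect: the blind forecast that the 3-pyridyl member would have the lower barrier does not hold: the barrier in electronic energy above the separated molecules at ωB97M-V/def2-TZVP//B3LYP-D3(BJ)/def2-SVP in the gas phase for the 3-pyridyl member, 12.8 kcal/mol, is higher than that for the methoxymethyl member, 10.1 kcal/mol. As for its size, the blind forecast of 2.5 kcal/mol for the gap by which the 3-pyridyl member would lie below the other, both barriers taken in electronic energy above the separated molecules at ωB97M-V/def2-TZVP//B3LYP-D3(BJ)/def2-SVP in the gas phase, came out 5.2 kcal/mol too large. How far apart do the two barriers stand? The barrier in electronic energy above the separated molecules at ωB97M-V/def2-TZVP//B3LYP-D3(BJ)/def2-SVP in the gas phase of the 3-pyridyl member lies 2.7 kcal/mol above that of the methoxymethyl member.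

What has to be known next is what each transition state looks like. Bond orders are Wiberg bond orders in the IAO basis, at B3LYP-D3(BJ)/def2-SVP. How far along the path does each one stand? The transition state is early in both members. The change sits on C3, so the bond to ask about is N1-C3, and then its partner N7-C9. Do they differ between the members? The two members are about the same in the mean share of their change in bond order that the two forming bonds have made, the share of its change in bond order that N7-C9 has made and the share of its change in bond order that N1-C3 has made, all at the transition state. How evenly do the two bonds change within each member? The synchronicity at the transition state of the 3-pyridyl member, 0.74, is smaller than that at the transition state of the methoxymethyl member, 0.88.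

Where does the step end? For the two products, the reaction energy in electronic energy between the separate, relaxed molecules of the two sides at ωB97M-V/def2-TZVP//B3LYP-D3(BJ)/def2-SVP in the gas phase for the 3-pyridyl member, -61.2 kcal/mol, is higher than that for the methoxymethyl member, -63.3 kcal/mol. And at the level used for the geometries? The barrier in electronic energy above the separated molecules at B3LYP-D3(BJ)/def2-SVP in the gas phase for the 3-pyridyl member, 4.9 kcal/mol, is higher than that for the methoxymethyl member, 3.5 kcal/mol.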